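`FC(F)(F)c1ccc([N:6]=[N+:8]=[N-:1])cc1.CC(=O)[C:5]#[CH:3]`

Two bonds have to be made, N6-C3 and N1-C5, and you can read both off this reaction: `FC(F)(F)c1ccc([N:6]=[N+:8]=[N-:1])cc1.CC(=O)[C:5]#[CH:3]>>CC(=O)[c:5]1[n:1][n:8][n:6](-c2ccc(C(F)(F)F)cc2)[cH:3]1`. Which bonds have to break? As drawn, none of them. On the left you have two molecules, `[N-]=[N+]=Nc1ccc(C(F)(F)F)cc1` and `C#CC(C)=O`, and on the right you have a single one, `CC(=O)c1cn(-c2ccc(C(F)(F)F)cc2)nn1`.

As drawn, from left to right, this step is a 1,3-dipolar cycloaddition of an azide to an alkyne.

What is the first molecule? It is an aryl azide: a chain of three nitrogens, N6, N8 and N1, hangs on a benzene ring through N6. As drawn, N8 carries the positive formal charge and N1 the negative one. Across the benzene ring from the azide, in the para position, stands a trifluoromethyl group.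

And the second molecule? It is a terminal alkyne, with C5 and C3 joined by a triple bond. C3 bears a hydrogen. C5 bears an acetyl group, and the carbonyl carbon of that group is bonded directly to C5.

Now, which end meets which end? N6, the nitrogen with the aryl ring on it, bonds to C3, the carbon with the hydrogen. N1, the bare end of the azide, bonds to C5, the carbon with the acetyl group. N8, in the middle of the chain, takes no new partner.

What about the bonds that are already there? Three of them stay in place and go down in bond order: N6-N8, N8-N1 and C3-C5. You see N6-N8 and N8-N1 drawn as double bonds in the azide, and C3-C5 drawn as a triple bond in the alkyne. In the product all three are bonds of a triazole ring, which runs from N6 through N8, N1, C5 and C3 and back to N6.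

What do the reacting atoms carry into that product? N6 keeps its aryl ring, C5 keeps its acetyl group and C3 keeps its hydrogen, and C3 lies between N6 and C5. The formal charges on N8 and N1 are gone as drawn. No bond of the acetyl group or of the aryl ring stands among the bonds that change. At the saddle point the reacting atoms N6, N8, N1, C5 and C3 form a ring of five atoms.

How far a bond has come means the share that it has made of its change in Wiberg bond order between the path's two ends; energies are electronic, at B3LYP-D3(BJ)/def2-SVP, in the gas phase, counted from the complex of the two partners. 20.1 kcal/mol up to the saddle point, -68.5 kcal/mol from end to end of the path. The saddle point in numbers: N6-C3 2.12 Å (bond order 0.31) and N1-C5 2.23 Å (bond order 0.27). There the two forming bonds have come 22% of their way on the mean; in its class, 145 steps computed alike, the median is 22% and eight of ten lie between 21% and 24%: this step lies at that median. These steps split at their median reaction energy, -66.6 kcal/mol: the more downhill half has its saddle points at a median of 21%, the other half at 22%: within a point of each other: in this class the two halves do not part; this step is of the more downhill half. Over 87 classes computed alike the classes' saddle points lie at a median of 27% in the most downhill third of the classes, by their median reaction energies (-107.9 kcal/mol to -31.5 kcal/mol), of 39% in the middle third and of 51% in the third at the uphill end (-9.5 kcal/mol to +39.7 kcal/mol); this step's class, at -66.6 kcal/mol, stands in the first third; for related steps textbooks know this direction, the more downhill the earlier the saddle point, as the Hammond postulate. Within 2 points of the median of this step's class: there lie eight of ten or more of its steps, and so much a next step of the class has to allow for.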